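`COC(=O)[C@@H]1[C@@H](OC)[C@H:2]2[CH:9]=[CH:3][C@@H:4]1[C:6](=O)[O:7]2`

Start at the two carbons that lose a bond. C2 carries the oxygen O7 and is bonded to the carbon with the methoxy group; C4 carries the carbonyl carbon C6 and is bonded to the carbon with the ester group. C6 and O7 are bonded to each other, so they form a bridge of two atoms between C2 and C4, and C6 also holds a second oxygen as its carbonyl group. The other bridge between C2 and C4 is C9 and C3, joined by a carbon-carbon double bond. The third bridge is the pair of carbons with the methoxy and ester groups, which are bonded to each other. The step as drawn is `COC(=O)[C@@H]1[C@@H](OC)[C@H:2]2[CH:9]=[CH:3][C@@H:4]1[C:6](=O)[O:7]2>>O=[C:6]=[O:7].COC(=O)[C@@H]1[C@@H](OC)[CH:2]=[CH:9][CH:3]=[CH:4]1`. The step drawn here, read from left to right, is a retro-Diels-Alder loss of carbon dioxide from the bicyclic adduct of a 2-pyrone and an alkene.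

Reading across the arrow, two bonds break, C4-C6 and C2-O7, and C6 leaves with O7 and the carbonyl oxygen as `O=[C:6]=[O:7]`. O7-C6 rises to a double bond. C3-C9 drops to a single bond, and C4-C3 and C9-C2 rise to double bonds. The ring that remains, `COC(=O)[C@H]1C=CC=C[C@@H]1OC`, has six carbon atoms and still carries the methoxy and ester groups. The drawing leaves open how these changes are spread along the path.

The level is B3LYP-D3(BJ)/def2-SVP in the gas phase and the energies are given in electronic energy, unless something else is named; a barrier is counted from the minimum at the reactant end of the path. Charges are IAO charges and bond orders are Wiberg bond orders in the IAO basis. Take the two breaking bonds, C4-C6 and C2-O7, at a point on the climb: 27% into the stretch of the path in which the bonds change, the electronic energy at B3LYP-D3(BJ)/def2-SVP in the gas phase stands at 24.5 kcal/mol above the minimum at the reactant end of the path; C4-C6 is 1.58 Å long (bond order 0.85), C2-O7 is 1.94 Å long (0.59).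

Where on the way does the transition state lie? The transition state comes at 51% of the stretch of the path in which the bonds change. And how far have the two breaking bonds got by then? The two breaking bonds have made 53% of their change in bond order at the transition state, on average: by that measure (under 40% early, over 60% late) it is central; where it lies on the way, in per cent of the stretch, is another measure.

How high does the transition state stand? The calculation gives a barrier of 31.7 kcal/mol in electronic energy above the minimum at the reactant end of the path at B3LYP-D3(BJ)/def2-SVP in the gas phase. Beside it stands a barrier of 38.9 kcal/mol in electronic energy above the minimum at the reactant end of the path at ωB97M-V/def2-TZVP//B3LYP-D3(BJ)/def2-SVP in the gas phase.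

Do C4-C6 and C2-O7 change together, or one after the other? Along the path C4-C6 lags behind C2-O7. Bond by bond, C2-O7 reaches half of its change at 38% of the stretch of the path in which the bonds change, and C4-C6 reaches half of its change at 60% of that stretch. Along the path the bonds change in one stage.

Look again at C4-C6 and C2-O7, on the other side of the transition state: 75% into the stretch of the path in which the bonds change, the electronic energy at B3LYP-D3(BJ)/def2-SVP in the gas phase stands at 23.8 kcal/mol above the minimum at the reactant end of the path; C4-C6 is 2.07 Å long (bond order 0.26), C2-O7 is 2.37 Å long (0.07). The point at 75% of that stretch is not the path's end: its energy stands 33.3 kcal/mol above the minimum at the product end of the path. The step has a reaction energy of -9.5 kcal/mol in electronic energy between the minima at the two ends of the path at B3LYP-D3(BJ)/def2-SVP in the gas phase.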